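Which bonds have to be made and broken in `[CH2:2]=[O+:3][O-:9].CC[OH:8]>>CC[O:8][CH2:2][O:3][OH:9]`? The step drawn here, read from left to right, is an addition of the O-H bond of a single water or alcohol molecule across a carbonyl oxide, computed in the gas phase.

Take the two molecules on the left. The carbonyl oxide is `[CH2:2]=[O+:3][O-:9]`, and the alcohol is ethanol, `CC[OH:8]`. What sits at the reacting atoms? C2 is a methylene end, carrying hydrogens alone beside its bond to O3. O3 bears a formal positive charge, and O9, the terminal oxygen, a formal negative one. O8 carries the ethyl group and H8. Now the bonds, atom by atom. Two bonds form: C2-O8 joins the carbon of the carbonyl oxide to the alcohol oxygen, and O9-H8 gives the terminal oxygen a hydrogen. One bond breaks: O8-H8. C2-O3 drops to a single bond. And what do you find on the right? One molecule, `CC[O:8][CH2:2][O:3][OH:9]`, with no formal charges, in which C2 links O8 and O3, and H8 caps O9 at the end of a hydroperoxide group.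

Both reaction energies are differences between the separate, relaxed molecules of the two sides, product side less reactant side; the class is one in which two molecules become one; energies, geometries and harmonic frequencies alike come from B3LYP-D3(BJ)/def2-SVP, gas phase; 298.15 K, every species an ideal gas at 1 atm. The electronic reaction energy of this step, -55.0 kcal/mol, becomes -40.3 kcal/mol in free energy: the correction amounts to +14.7 kcal/mol. +11.6 kcal/mol is the entropy term by itself: two freely moving molecules have become one, which trades translation and rotation for vibration; zero-point energy and thermal enthalpy make up the other +3.1 kcal/mol of the correction. Leaving the class aside and counting all 22,021 computed steps in which two molecules become one, none larger than 28 non-hydrogen atoms, the corrections centre on a median of +18.1 kcal/mol, with four in five between +16.1 kcal/mol and +19.7 kcal/mol; for a step whose class is not counted, that gives: electronic reaction energy plus 18.1 kcal/mol, margin 2.0 kcal/mol. That count is mostly of cycloadditions, though, and a whole class of any kind can lie outside its margin, often at about 15 kcal/mol. Narrowed to this class (95 counted steps) the median correction is +15.4 kcal/mol and four in five fall between +13.6 kcal/mol and +16.6 kcal/mol; this step lies inside that range. The finer rule puts the reaction energy in free energy of a further step of the class at its electronic reaction energy plus 15.4 kcal/mol, margin 1.8 kcal/mol, as far as that range reaches from the median; a margin here is on the correction alone, not on the reaction energy's own accuracy. The coarser rule, worked on this step, gives -36.9 kcal/mol where the calculation has -40.3 kcal/mol: 3.4 kcal/mol apart, outside the coarser rule's margin of 2.0 kcal/mol. The class's rule yields -55.0 kcal/mol plus 15.4 kcal/mol, that is -39.6 kcal/mol, and leaves 0.7 kcal/mol to the computed -40.3 kcal/mol: inside the class's margin of 1.8 kcal/mol; here the class's rule comes nearer.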